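In `C/[CH:1]=[C:5](N)/[CH:4]=[C:7](\C)O>>C[CH:1]1[C:5]2(N)[CH:4]1[C:7]2(C)O`, an amino group sits on C5, a methyl group and a hydroxyl group sit on C7, a methyl group and a hydrogen sit on C1, and C4 carries one hydrogen. A class here gathers steps in which the same bonds change; in this step two carbon-carbon bonds form and two carbon-carbon double bonds become single bonds; its fellow members are steps that start from one molecule, from a public data set, recomputed here. Of a structure only the changing bonds, and which of them have an atom in common, decide on membership; 9 non-hydrogen atoms is the largest member's size. The reactant is one open-chain molecule, a diene with its four reacting carbons in the row C1, C5, C4, C7. Its double bonds are C1-C5 and C4-C7, and a single bond joins C5 to C4 in the middle of the row. C7, with its hydroxyl group, is a carbon of an enol; C5, with its amino group, is a carbon of an enamine. C7-C5 forms across C4, and C4-C1 forms across C5. C7-C4 drops to a single bond, and C5-C1 drops to a single bond. The product, `C[CH:1]1[CH:4]2[C:7](C)(O)[C:5]12N`, is a bicyclobutane: one three-membered ring of C1, C4 and C5 and another of C4, C5 and C7 share the edge between C4 and C5. All four reacting carbons are now ring atoms with four single bonds each, and C5 and C7 bear no hydrogen. Barriers from the minimum at the reactant end of the path, in electronic energy, in the gas phase, on geometries optimised at B3LYP-D3(BJ)/def2-SVP. Between M06-2X/def2-TZVP and ωB97M-V/def2-TZVP this step's barrier moves by +0.4 kcal/mol: from 70.4 kcal/mol to 70.8 kcal/mol. In its class, 53 steps computed alike, the same change comes to -0.8 kcal/mol in the median and to between -2.1 kcal/mol and +1.3 kcal/mol in eight of ten: this step lies inside that span. A median move of -0.8 kcal/mol is less than the scatter around it: the allowance counts for more than the median; the barrier at ωB97M-V/def2-TZVP of a next step computed alike is estimated by its barrier at M06-2X/def2-TZVP with the class's median added, give or take 2.1 kcal/mol: eight of ten or more of the counted steps lay inside. This step's own barriers, 70.4 kcal/mol at M06-2X/def2-TZVP and 70.8 kcal/mol at ωB97M-V/def2-TZVP, differ by 0.4 kcal/mol; the sum with the median, 69.6 kcal/mol, is 1.2 kcal/mol off, within the allowance; here the barrier at M06-2X/def2-TZVP taken as it is lies nearer than the sum. This step is one of the 53 steps counted.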